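`C/[N:4]=[C:8](N)/[CH:2]=[CH:5]/C`

A: The bonds change in a ring of four atoms at the saddle point: N4, C8, C2 and C5. The open chain `C/[N:4]=[C:8](N)/[CH:2]=[CH:5]/C` has N4 doubly bonded to C8, C8 singly bonded to C2, and C2 doubly bonded to C5.

B: And the product?

A: `C[N:4]1[C:8](N)=[CH:2][CH:5]1C`. The bond C5-N4 forms. C2-C5 drops to a single bond, C8-C2 rises to a double bond, and C8-N4 drops to a single bond. The amino group stays on C8, and the two methyl groups stay on N4 and C5.

B: Whole reaction, for the eye?

A: `C/[N:4]=[C:8](N)/[CH:2]=[CH:5]/C>>C[N:4]1[C:8](N)=[CH:2][CH:5]1C`.

B: One new bond, three bonds that change their order. How high is the barrier, and how does the number depend on the level at which it is evaluated? Where do the structures come from?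

A: The saddle point and the minima on both sides were optimised at B3LYP-D3(BJ)/def2-SVP, and each of the other levels is a single point on those structures. The convention comes next: energies are given in electronic energy at B3LYP-D3(BJ)/def2-SVP in the gas phase, unless something else is named, and a barrier is counted from the minimum at the reactant end of the path.

B: Start with the geometry's own level.

A: For the closure the calculation finds a barrier of 46.2 kcal/mol in electronic energy above the minimum at the reactant end of the path at B3LYP-D3(BJ)/def2-SVP in the gas phase.

B: Same method with the dispersion term left out?

A: There the step has a barrier of 46.5 kcal/mol in electronic energy above the minimum at the reactant end of the path at B3LYP/def2-SVP//B3LYP-D3(BJ)/def2-SVP in the gas phase.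

B: Then the two levels with the triple-zeta basis.

A: One of them yields a barrier of 48.3 kcal/mol in electronic energy above the minimum at the reactant end of the path at M06-2X/def2-TZVP//B3LYP-D3(BJ)/def2-SVP in the gas phase.

B: And the other?

A: It comes out with a barrier of 46.5 kcal/mol in electronic energy above the minimum at the reactant end of the path at ωB97M-V/def2-TZVP//B3LYP-D3(BJ)/def2-SVP in the gas phase.

B: What about the energy of the ring against the open chain?

A: The optimised minima are separated by a 21.1 kcal/mol reaction energy in electronic energy between the minima at the two ends of the path at B3LYP-D3(BJ)/def2-SVP in the gas phase. The next level has a 21.7 kcal/mol reaction energy in electronic energy between the minima at the two ends of the path at B3LYP/def2-SVP//B3LYP-D3(BJ)/def2-SVP in the gas phase.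

B: And the remaining two?

A: In the same order, a 19.8 kcal/mol reaction energy in electronic energy between the minima at the two ends of the path at M06-2X/def2-TZVP//B3LYP-D3(BJ)/def2-SVP in the gas phase and a 19.2 kcal/mol reaction energy in electronic energy between the minima at the two ends of the path at ωB97M-V/def2-TZVP//B3LYP-D3(BJ)/def2-SVP in the gas phase.

B: Now the shifts of the barrier against the geometry's own level. What does the dispersion term do?

A: At B3LYP-D3(BJ)/def2-SVP, in electronic energy, the D3(BJ) dispersion term moves the barrier, counted from the minimum at the reactant end of the path, by 0.4 kcal/mol, which counts as about the same.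

B: And the two single-point levels?

A: In electronic energy in the gas phase, the change from B3LYP-D3(BJ)/def2-SVP to M06-2X/def2-TZVP//B3LYP-D3(BJ)/def2-SVP raises the barrier, counted from the minimum at the reactant end of the path, by 2.2 kcal/mol.

B: The remaining one?

A: In electronic energy in the gas phase, the change from B3LYP-D3(BJ)/def2-SVP to ωB97M-V/def2-TZVP//B3LYP-D3(BJ)/def2-SVP moves the barrier, counted from the minimum at the reactant end of the path, by 0.4 kcal/mol, which counts as about the same.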